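`C[N:1]=[N+:8]=[N-:4].CS(=O)(=O)/[CH:5]=[CH:3]/C>>CS(=O)(=O)[C@@H:5]1[N:1](C)[N:8]=[N:4][C@H:3]1C`

`COC[N:1]=[N+:8]=[N-:4].CS(=O)(=O)/[CH:5]=[CH:3]/C>>COC[N:1]1[N:8]=[N:4][C@@H:3](C)[C@@H:5]1S(C)(=O)=O`

The two reactions shown share their class: either one, taken from left to right as drawn, is a 1,3-dipolar cycloaddition of an azide to an alkene.

The methyl member and the methoxymethyl member start from the same alkene: C5 carries a methylsulfonyl group, C3 carries a methyl group, and a double bond, drawn trans, joins the two carbons. On the left-hand side of each reaction this alkene stands beside an organic azide, a chain of three nitrogens in the order N1, N8, N4, with a positive charge drawn on N8 and a negative one on N4. On the right-hand side of each reaction stands a single molecule with a five-membered ring, running N1, N8, N4, C3, C5 and back to N1. This ring has two bonds that the left-hand side lacks: N1-C5 and N4-C3. C5-C3 drops to a single bond, and N1-N8 drops to a single bond. The drawn charges on N8 and N4 are gone. The one group that is changed sits on N1: a methyl group in the methyl member, a methoxymethyl group in the methoxymethyl member. On both sides of each reaction this group stands directly on N1, an atom whose bonds change. In the methoxymethyl member the group's oxygen stands two bonds from N1.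

Both reaction energies are defined alike: the difference between the separate, relaxed molecules of the two sides, with the left-hand side subtracted; structures are not part of the comparison: reactants and products are those optimised at B3LYP-D3(BJ)/def2-SVP for both levels; what is compared throughout is the electronic reaction energy in the gas phase; lower means more negative or less positive, and a lower member is named only where the two differ by more than 1.0 kcal/mol.

At M06-2X/def2-TZVP, -26.5 kcal/mol is computed as the reaction energy of the methyl member, -29.9 kcal/mol as that of the methoxymethyl member; the difference comes to 3.4 kcal/mol, and the lower value belongs to the methoxymethyl member.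

The reaction energies at ωB97M-V/def2-TZVP are -29.6 kcal/mol (the methyl member) and -33.3 kcal/mol (the methoxymethyl member); the methoxymethyl member's reaction energy is the lower of the two, by 3.7 kcal/mol.

The methoxymethyl member's reaction energy less the methyl member's equals the energy of an exchange on paper, in which the methoxymethyl member's reaction runs forwards and the methyl member's backwards.

Putting ωB97M-V/def2-TZVP in place of M06-2X/def2-TZVP shifts the methyl member's reaction energy by -3.1 kcal/mol and the methoxymethyl member's by -3.4 kcal/mol; that takes the difference from -3.4 kcal/mol to -3.7 kcal/mol: a change of 0.3 kcal/mol.

The count for this class covers 837 pairs built from 758 reactions: one reaction energy shifts by 3.3 kcal/mol and a pair's difference by 0.2 kcal/mol (median sizes); in eight pairs out of ten the difference changes by 0.4 kcal/mol at most; for the 538 pairs that can be ranked at M06-2X/def2-TZVP, the ranking at ωB97M-V/def2-TZVP is the same in 514, reversed in none and too close to call in 24; the pairs counted for the class include this pair.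

On a further pair from this class, no correction is applied: the difference at M06-2X/def2-TZVP is taken over at ωB97M-V/def2-TZVP, and eight times out of ten that misses by 0.4 kcal/mol or less; the ranking is kept in 514 of 538 ranked pairs; one reaction energy alone shifts by 3.3 kcal/mol in the median, at least double the 0.2 kcal/mol of a difference; the counts compare one setting with the other and give no verdict on either level.

Held against that rule, this pair's difference changes by 0.3 kcal/mol, within the rule's 0.4 kcal/mol; the methoxymethyl member stays the lower member, at M06-2X/def2-TZVP and at ωB97M-V/def2-TZVP.

How often such an estimate holds was counted on some computed cases of the class; for further cases it may hold less often.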